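What can be read off `N[C:1]1=[C:2](N)[CH:4](O)[C:6]1=O` before any energy is known? C1, C2, C4 and C6 make up a four-membered ring. C1 and C2 are joined by a double bond, and each of them bears an amino group. C4 carries a hydroxyl group and a hydrogen. C6 is the carbonyl carbon, bonded to C4 on one side and to C1 on the other.

What has to happen to reach `N[C:1](=[C:6]=O)/[C:2](N)=[CH:4]/O`? The bond C4-C6 breaks, and with it the ring opens. The bond C4-C2 rises to a double bond, C2-C1 drops to a single bond, and C6-C1 rises to a double bond. C6 is then doubly bonded to C1 and to its oxygen. At the saddle point the reacting atoms form a ring of four atoms.

What has to be fixed before an energy can be read? The conventions of this text: the level is B3LYP-D3(BJ)/def2-SVP in the gas phase and the energies are given in electronic energy, unless something else is named; a barrier is counted from the minimum at the reactant end of the path. The saddle point and the minima on both sides were optimised there, and every further level is a single point on those structures.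

How firmly does the barrier of this ring opening stand once the level is exchanged? By how much does the number differ, and in which direction?

Two other levels are at hand. For this saddle point, in electronic energy in the gas phase, the change from B3LYP-D3(BJ)/def2-SVP to M06-2X/def2-TZVP//B3LYP-D3(BJ)/def2-SVP raises the barrier, counted from the minimum at the reactant end of the path, by 4.7 kcal/mol. For the remaining level, in electronic energy in the gas phase, the change from B3LYP-D3(BJ)/def2-SVP to ωB97M-V/def2-TZVP//B3LYP-D3(BJ)/def2-SVP raises the barrier, counted from the minimum at the reactant end of the path, by 5.3 kcal/mol.

Which barriers stand behind these shifts? For the opening of C4-C6, the barrier in electronic energy above the minimum at the reactant end of the path in the gas phase, always with the saddle point and the minima on both sides as optimised at B3LYP-D3(BJ)/def2-SVP, comes to 23.1 kcal/mol at B3LYP-D3(BJ)/def2-SVP, 27.8 kcal/mol at M06-2X/def2-TZVP and 28.4 kcal/mol at ωB97M-V/def2-TZVP.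

And what does the open-chain product cost against the ring? The geometry's own level yields a 15.0 kcal/mol reaction energy in electronic energy between the minima at the two ends of the path at B3LYP-D3(BJ)/def2-SVP in the gas phase. Next comes a 15.9 kcal/mol reaction energy in electronic energy between the minima at the two ends of the path at M06-2X/def2-TZVP//B3LYP-D3(BJ)/def2-SVP in the gas phase. The remaining single points return a 17.7 kcal/mol reaction energy in electronic energy between the minima at the two ends of the path at ωB97M-V/def2-TZVP//B3LYP-D3(BJ)/def2-SVP in the gas phase.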